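In `C/[N:2]=[C:5](\C(F)(F)F)[O:7][c:9]1ccc([N+](=O)[O-])cc1>>C[N:2]([C:5](C(F)(F)F)=[O:7])[c:9]1ccc([N+](=O)[O-])cc1`, the bond to make is C9-N2 and the bond to break is C9-O7. As drawn, from left to right, this step is a Chapman rearrangement.

The reactant is an aryl imidate, a single molecule with no partner in the step. Its central carbon, C5, carries the trifluoromethyl group, a double bond to N2 and a single bond to O7. N2 bears a methyl group. Across the N2-C5 double bond, as drawn, that methyl group stands opposite O7 and on the same side as the trifluoromethyl group. O7 links C5 to C9, a carbon of a six-membered benzene ring. C9 bears no hydrogen, and its two neighbours in the ring are unlabelled carbons. Across the ring from C9, in the para position, stands a nitro group, drawn with a positive nitrogen and a negative oxygen. It is bonded to none of the labelled atoms. The four atoms N2, C5, O7 and C9 make a chain, and its two ends, N2 and C9, are the atoms that have to become bonded. The aryl ring leaves O7 and ends up on N2, and no atom is gained or lost: reactant and product are isomers.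

In the product, `C[N:2]([C:5](=[O:7])C(F)(F)F)[c:9]1ccc([N+](=O)[O-])cc1`, a tertiary amide, C9 now bears N2, and N2 has three single bonds, to the methyl group, to C5 and to C9. O7-C5 rises to a double bond and C5-N2 drops to a single bond, which leaves C5 as a carbonyl carbon that still bears the trifluoromethyl group.

Gas phase, electronic energies, barriers from the reactant at its lowest located minimum; the geometries come from B3LYP-D3(BJ)/def2-SVP. 40.8 kcal/mol at B3LYP/def2-SVP, 40.5 kcal/mol at B3LYP-D3(BJ)/def2-SVP: this step's barrier moves by -0.3 kcal/mol between the two. Of its class 102 steps are computed alike: for them that move has a median of -0.3 kcal/mol, and eight of ten lie between -1.2 kcal/mol and +0.2 kcal/mol: this step lies inside that span. A small median move, -0.3 kcal/mol: on a next step of this class computed alike allow for 0.9 kcal/mol around the barrier at B3LYP/def2-SVP with the median added: so near the sum came to the barrier at B3LYP-D3(BJ)/def2-SVP in eight of ten or more of these steps. Held against this step: the sum, 40.5 kcal/mol, lies 0.0 kcal/mol from the barrier at B3LYP-D3(BJ)/def2-SVP, 40.5 kcal/mol: inside the allowance.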